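Two bonds have to be made in `C[C:8](=[O:4])[C:2](c1ccncc1)=[C:9]=[O:1].C[C:7]#[CH:3]>>C[c:8]1[o:4][c:7](C)[cH:3][c:9](=[O:1])[c:2]1-c1ccncc1`: O4-C7 and C9-C3. None is drawn as broken outright. As drawn, from left to right, this step is a [4+2] cycloaddition of an alpha-oxoketene with an alkyne to a 4H-pyran-4-one.

On the left, C2 carries the pyridine ring and stands between C8 and C9. C8 holds a methyl group and the ketone oxygen O4, and C9 is the middle carbon of the ketene, doubly bonded to both C2 and O1. The alkyne partner has C7, with its methyl group, triple-bonded to C3, with its hydrogen. The product holds a six-membered ring. Going round it, one meets O4, C7, C3, C9, C2 and C8, and then O4 again. C9 keeps O1 as a doubly bonded oxygen. Around the ring, C2-C9 drops to a single bond, O4-C8 drops to a single bond, C8-C2 rises to a double bond, and the triple bond C7-C3 becomes a double bond.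

Three things stay open: where the transition state lies, how high it stands, and in what sequence the two new bonds appear. Energies and bond orders will answer them. For the energies, unless something else is named, an energy here is an electronic energy at B3LYP-D3(BJ)/def2-SVP in the gas phase, and a barrier is counted from the complex of the two partners. For the bonds, by bond order is meant the Wiberg bond order in the IAO basis.

The atoms to watch are O4 and C7 on one side and C9 and C3 on the other. In the calculation, 1% into the stretch of the path in which the bonds change, the electronic energy at B3LYP-D3(BJ)/def2-SVP in the gas phase stands at 13.6 kcal/mol above the complex of the two partners; O4-C7 is 2.58 Å long (bond order 0.02), C9-C3 is 2.42 Å long (0.10).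

Where, on the way to the new bonds O4-C7 and C9-C3, does the transition state lie? The transition state lies at 30% of the stretch of the path in which the bonds change. Judged by how far the bond changes have come at the transition state, 23% on average (under 40% early, over 60% late), the transition state is early; the per cent of the stretch says where it lies on the way, which is another measure.

How high does the transition state for closing O4-C7 and C9-C3 stand? It comes out as a barrier of 19.4 kcal/mol in electronic energy above the complex of the two partners at B3LYP-D3(BJ)/def2-SVP in the gas phase, beside a barrier of 24.6 kcal/mol in electronic energy above the complex of the two partners at ωB97M-V/def2-TZVP//B3LYP-D3(BJ)/def2-SVP in the gas phase.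

Do O4-C7 and C9-C3 change together or one after the other? Along the path O4-C7 lags behind C9-C3. Computed for each bond, C9-C3 is half changed at 38% of the stretch of the path in which the bonds change, and O4-C7 is half changed at 65% of that stretch. The path has a single stage.

The next place to look is again at O4 and C7 and at C9 and C3. There, 50% into the stretch of the path in which the bonds change, the electronic energy at B3LYP-D3(BJ)/def2-SVP in the gas phase stands at 13.6 kcal/mol above the complex of the two partners; O4-C7 is 2.20 Å long (bond order 0.30), C9-C3 is 1.68 Å long (0.74).

The point at 50% of that stretch is not the path's end: its energy stands 73.5 kcal/mol above the minimum at the product end of the path. The step has a reaction energy in electronic energy between the minima at the two ends of the path at B3LYP-D3(BJ)/def2-SVP in the gas phase that comes to -59.9 kcal/mol.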